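Two bonds have to be made in `CS(=O)(=O)[N:9]=[N+:3]=[N-:4].C/[CH:6]=[CH:2]/OC(F)(F)F>>CS(=O)(=O)[N:9]1[N:3]=[N:4][C@H:6](C)[C@H:2]1OC(F)(F)F`: N9-C2 and N4-C6. N9-N3 drops to a single bond, C2-C6 drops to a single bond, and no bond breaks outright. The step drawn here, read from left to right, is a 1,3-dipolar cycloaddition of an azide to an alkene. Partner A is `CS(=O)(=O)[N:9]=[N+:3]=[N-:4]`, which bears N3, N4 and N9, and partner B is `C/[CH:6]=[CH:2]/OC(F)(F)F`, which bears C2 and C6.

Let us stay with the drawing for a moment. N9, N3 and N4 form a chain with N3 in the middle, and as drawn N3 carries a formal plus charge and N4 a formal minus charge. N9 and N4 are the two ends of that chain, and these are the atoms that take up the new bonds, while N3 receives none. C2 and C6 are the two ends of the carbon-carbon double bond. N9 carries the methanesulfonyl group, C2 carries the trifluoromethoxy group, and C6 carries a methyl group. The drawn product is a five-membered ring of N9, N3, N4, C6 and C2, and in it the formal charges are gone.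

So we have several open questions on the board. How long are the new bonds at the saddle point? How far has each one come? Which partner gives electrons to which? How high is the climb, what does it cost to bend each partner into shape, and where does the step end?

Take the geometry to begin with. At the transition state the reacting atoms form a ring of five atoms, and the optimised structure has 2.17 Å for N9-C2 and 2.10 Å for N4-C6 at the transition state. For comparison, the finished ring has an N9-C2 distance of 1.44 Å at the product end of the path and an N4-C6 distance of 1.49 Å.

To say how far each bond has come, we need a yardstick: by bond order is meant the Wiberg bond order in the IAO basis, by charge the IAO charge, at B3LYP-D3(BJ)/def2-SVP. For the two new bonds, the calculation has N9-C2 with a bond order of 0.29 at the transition state and N4-C6 with a bond order of 0.39. The bonds already present in the partners stand at N9-N3 with a bond order of 1.37, C2-C6 with a bond order of 1.47 and N3-N4 with a bond order of 2.09. Set against the two ends of the path, N9-C2 has made 28% of its change in bond order, and N4-C6 has made 40% of its change in bond order. The two forming bonds have made 34% of their change in bond order on average, and the saddle point is early. Is there a stop on the way? The path runs in one stage.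

Now the electrons: which way do they move? Partner B has given up 0.15 e of charge at the transition state, and partner A has taken up 0.15 e of charge at the transition state. Turning to the frontier orbitals, the gap from the HOMO of partner A to the LUMO of partner B at B3LYP-D3(BJ)/def2-SVP, 8.4 eV, is larger than the gap from the HOMO of partner B to the LUMO of partner A at B3LYP-D3(BJ)/def2-SVP, 4.9 eV.

Next we come to the energies. What follows is electronic energy at ωB97M-V/def2-TZVP on geometries from B3LYP-D3(BJ)/def2-SVP in the gas phase, with each barrier counted from the complex of the two partners, wherever nothing else is named. For the climb, the calculation gives a barrier of 26.0 kcal/mol at ωB97M-V/def2-TZVP//B3LYP-D3(BJ)/def2-SVP in the gas phase, in electronic energy, above the complex of the two partners. What does bending each partner cost? The electronic distortion energy of partner B at B3LYP-D3(BJ)/def2-SVP in the gas phase, 9.2 kcal/mol, is smaller than that of partner A, 27.9 kcal/mol. Once the two are bent, the calculation assigns them an electronic interaction energy of -22.8 kcal/mol between the two distorted partners at the transition state at B3LYP-D3(BJ)/def2-SVP in the gas phase. Where does the step end? The five-membered ring closes the path with a -26.3 kcal/mol reaction energy at ωB97M-V/def2-TZVP//B3LYP-D3(BJ)/def2-SVP in the gas phase, in electronic energy, between the minima at the two ends of the path.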